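Question: for the ring closure `C/[CH:7]=[N+:1](/C)[O-:3].FC(F)(F)[C:8]#[CH:9]>>C[C@H:7]1[N:1](C)[O:3][C:8](C(F)(F)F)=[CH:9]1`, which bonds change, and what does the barrier come to at each level applied to the optimised structures?

Answer. C7-C9 forms and O3-C8 forms; these are the two new bonds that join `C/[CH:7]=[N+:1](/C)[O-:3]` to `FC(F)(F)[C:8]#[CH:9]`. In the first molecule C7 is drawn with a double bond to N1, N1 carries the formal positive charge, and O3 carries the formal negative charge. In the second molecule C8 bears the trifluoromethyl group and C9 bears a hydrogen. C7-N1 drops to a single bond, and the triple bond of the alkyne becomes the double bond drawn in the product. The product `C[C@H:7]1[N:1](C)[O:3][C:8](C(F)(F)F)=[CH:9]1` is a ring of five atoms as drawn, with O3 bound to the carbon that holds the trifluoromethyl group, and with the formal charges gone. At the saddle point the reacting atoms form a ring of five atoms.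

Two things are open. How high is the barrier at the level of the geometry? What does each of the other levels do to that number?

A convention comes before any energy: the level is B3LYP-D3(BJ)/def2-SVP in the gas phase and the energies are given in electronic energy, unless something else is named; a barrier is counted from the separated molecules. The saddle point and the minima on both sides were optimised there, and every other level is a single point on those structures.

The shifts are taken one functional after another. Within the geometry's own functional the dispersion term can be taken apart: at B3LYP-D3(BJ)/def2-SVP, in electronic energy, the D3(BJ) dispersion term lowers the barrier, counted from the separated molecules, by 6.6 kcal/mol. For the next functional with the same basis set, set against B3LYP-D3(BJ)/def2-SVP, PBE0-D3(BJ)/def2-SVP//B3LYP-D3(BJ)/def2-SVP lowers the barrier, counted from the separated molecules, by 1.5 kcal/mol, both in electronic energy in the gas phase. With that functional's second basis set, set against B3LYP-D3(BJ)/def2-SVP, PBE0-D3(BJ)/def2-TZVP//B3LYP-D3(BJ)/def2-SVP raises the barrier, counted from the separated molecules, by 3.1 kcal/mol, both in electronic energy in the gas phase. Two levels remain. Set against B3LYP-D3(BJ)/def2-SVP, M06-2X/def2-TZVP//B3LYP-D3(BJ)/def2-SVP raises the barrier, counted from the separated molecules, by 5.7 kcal/mol, both in electronic energy in the gas phase. Set against B3LYP-D3(BJ)/def2-SVP, ωB97X-D/def2-TZVP//B3LYP-D3(BJ)/def2-SVP raises the barrier, counted from the separated molecules, by 7.6 kcal/mol, both in electronic energy in the gas phase.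

Now the barriers themselves, in the same order. The starting value is a barrier of 5.0 kcal/mol in electronic energy above the separated molecules at B3LYP-D3(BJ)/def2-SVP in the gas phase. Leaving out the dispersion term, the calculation finds a barrier of 11.6 kcal/mol in electronic energy above the separated molecules at B3LYP/def2-SVP//B3LYP-D3(BJ)/def2-SVP in the gas phase. Next comes a barrier of 3.5 kcal/mol in electronic energy above the separated molecules at PBE0-D3(BJ)/def2-SVP//B3LYP-D3(BJ)/def2-SVP in the gas phase. The same functional's other entry is a barrier of 8.1 kcal/mol in electronic energy above the separated molecules at PBE0-D3(BJ)/def2-TZVP//B3LYP-D3(BJ)/def2-SVP in the gas phase. Then stands a barrier of 10.7 kcal/mol in electronic energy above the separated molecules at M06-2X/def2-TZVP//B3LYP-D3(BJ)/def2-SVP in the gas phase. The list of barriers closes with a barrier of 12.6 kcal/mol in electronic energy above the separated molecules at ωB97X-D/def2-TZVP//B3LYP-D3(BJ)/def2-SVP in the gas phase.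

What does the ring closure release? The optimised structures give a -52.5 kcal/mol reaction energy in electronic energy between the separate, relaxed molecules of the two sides at B3LYP-D3(BJ)/def2-SVP in the gas phase. The single point beside it has a -46.8 kcal/mol reaction energy in electronic energy between the separate, relaxed molecules of the two sides at B3LYP/def2-SVP//B3LYP-D3(BJ)/def2-SVP in the gas phase. The computed values then run through a -59.8 kcal/mol reaction energy in electronic energy between the separate, relaxed molecules of the two sides at PBE0-D3(BJ)/def2-SVP//B3LYP-D3(BJ)/def2-SVP in the gas phase and a -54.2 kcal/mol reaction energy in electronic energy between the separate, relaxed molecules of the two sides at PBE0-D3(BJ)/def2-TZVP//B3LYP-D3(BJ)/def2-SVP in the gas phase. The remaining two entries are a -50.9 kcal/mol reaction energy in electronic energy between the separate, relaxed molecules of the two sides at M06-2X/def2-TZVP//B3LYP-D3(BJ)/def2-SVP in the gas phase and a -50.7 kcal/mol reaction energy in electronic energy between the separate, relaxed molecules of the two sides at ωB97X-D/def2-TZVP//B3LYP-D3(BJ)/def2-SVP in the gas phase.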